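In `C/[N:3]=[C:4]1\[O:6][CH2:7][O:5][CH2:2]1` the reacting atoms all belong to one ring. C4 carries the exocyclic double bond to N3, and N3 in turn bears a methyl group. Within the ring C4 is joined on one side to the oxygen O6 and on the other to the methylene carbon C2. The second methylene carbon, C7, sits between the two oxygens O6 and O5, and O5 is bonded to C2.

The products are the isocyanide `[C-:4]#[N+:3]C` and two molecules of `C=O`. To reach them, three ring bonds are given up in the same step: C4-C2 breaks, O5-C7 breaks and C4-O6 breaks. C2-O5 rises to a double bond in one molecule of the aldehyde, C7-O6 rises to a double bond in the other, and N3-C4 rises to a triple bond in the isocyanide. At the saddle point the reacting atoms form a ring of five atoms.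

The saddle point and the minima on both sides of it were optimised at B3LYP-D3(BJ)/def2-SVP in the gas phase; the other levels are single points on those geometries. How high is the climb for a step that gives up three ring bonds? By how much does the answer move when the level is changed?

A convention is needed at this point: barriers are counted from the minimum at the reactant end of the path; unless something else is named they are given in electronic energy, in the gas phase, at B3LYP-D3(BJ)/def2-SVP. For the fragmentation the calculation gives a barrier in electronic energy above the minimum at the reactant end of the path at B3LYP-D3(BJ)/def2-SVP in the gas phase that comes to 62.7 kcal/mol. Next comes a barrier in electronic energy above the minimum at the reactant end of the path at B3LYP/def2-SVP//B3LYP-D3(BJ)/def2-SVP in the gas phase that comes to 63.1 kcal/mol. The third level gives a barrier in electronic energy above the minimum at the reactant end of the path at M06-2X/def2-TZVP//B3LYP-D3(BJ)/def2-SVP in the gas phase that comes to 66.2 kcal/mol.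

The energies of the three fragments relative to the ring are taken in the same order of levels. The calculation gives a 44.0 kcal/mol reaction energy in electronic energy between the minima at the two ends of the path at B3LYP-D3(BJ)/def2-SVP in the gas phase. It then gives a 43.4 kcal/mol reaction energy in electronic energy between the minima at the two ends of the path at B3LYP/def2-SVP//B3LYP-D3(BJ)/def2-SVP in the gas phase. The third value is a 46.7 kcal/mol reaction energy in electronic energy between the minima at the two ends of the path at M06-2X/def2-TZVP//B3LYP-D3(BJ)/def2-SVP in the gas phase.

There remain the shifts of the barrier for this one saddle point. Set against B3LYP-D3(BJ)/def2-SVP, B3LYP/def2-SVP//B3LYP-D3(BJ)/def2-SVP moves the barrier, counted from the minimum at the reactant end of the path, by 0.5 kcal/mol, which counts as about the same, both in electronic energy in the gas phase. Set against B3LYP-D3(BJ)/def2-SVP, M06-2X/def2-TZVP//B3LYP-D3(BJ)/def2-SVP raises the barrier, counted from the minimum at the reactant end of the path, by 3.5 kcal/mol, both in electronic energy in the gas phase.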